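`Fc1c(F)c(F)c([C:9]#[N+:6][CH-:2][C:7]2=[C:4]([CH3:3])CCC2)c(F)c1F>>Fc1c(F)c(F)c(/[CH:9]=[N:6]/[CH:2]=[C:7]2/CCC[C:4]2=[CH2:3])c(F)c1F`

`Clc1ccc([C:9]#[N+:6][CH-:2][C:7]2=[C:4]([CH3:3])CCC2)cc1>>Clc1ccc(/[CH:9]=[N:6]/[CH:2]=[C:7]2/CCC[C:4]2=[CH2:3])cc1`

One class holds both reactions shown: taken from left to right as drawn, either one is a [1,6] shift of hydrogen from a methyl group, cis to the dipole on the far carbon of the vinyl group, to the nitrile carbon of a C-vinyl nitrile ylide, giving a 2-azatriene.

One group separates the two structures: the pentafluorophenyl member has a pentafluorophenyl ring on C9, and the 4-chlorophenyl member has a 4-chlorophenyl ring there. The left-hand side of each reaction is a nitrile ylide, with a formal positive charge on N6 and a formal negative charge on C2. C2 is attached to C7 of a five-membered ring, and the neighbouring ring atom C4 carries a methyl group made up of C3 and its hydrogens, H3 among them. The right-hand side of each reaction is an uncharged molecule with a methylene end on C4. The same bonds change in both reactions. The right-hand side has the new bond H3-C9, and H3-C3 is lost. C3-C4 rises to a double bond, C7-C2 rises to a double bond, and C4-C7 drops to a single bond. The carbon-nitrogen triple bond of the ylide is drawn as a double bond on the right-hand side. On both sides of each reaction the changed group stands on C9, an atom whose bonds change. The ring carbon attached to C9 is next to that atom. The five fluorine atoms of the pentafluorophenyl member and the chlorine atom of the 4-chlorophenyl member, opposite the point of attachment, are further off.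

Lower means more negative or less positive, and a lower member is named only where the two differ by more than 1.0 kcal/mol; reactants and products keep their gas-phase structures, and the solvent model is applied to these in a single-point calculation; either member's reaction energy is a difference between the reactant and the product, each at its lowest located minimum: right-hand side less left-hand side; the four reaction energies are electronic energies, computed at B3LYP-D3(BJ)/def2-SVP.

The reaction energies in the gas phase are -20.9 kcal/mol (the pentafluorophenyl member) and -22.2 kcal/mol (the 4-chlorophenyl member): the 4-chlorophenyl member is lower in reaction energy by 1.3 kcal/mol.

In a conductor-like polarizable continuum model of acetonitrile, -20.9 kcal/mol is computed as the reaction energy of the pentafluorophenyl member, -22.5 kcal/mol as that of the 4-chlorophenyl member; the difference comes to 1.6 kcal/mol, and the lower value belongs to the 4-chlorophenyl member.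

The 4-chlorophenyl member's reaction energy less the pentafluorophenyl member's equals the energy of an exchange on paper, in which the 4-chlorophenyl member's reaction runs forwards and the pentafluorophenyl member's backwards.

The step from the gas phase to the conductor-like model of acetonitrile changes the reaction energy of the pentafluorophenyl member by 0.0 kcal/mol and that of the 4-chlorophenyl member by -0.3 kcal/mol; that takes the difference from -1.3 kcal/mol to -1.6 kcal/mol: a change of 0.3 kcal/mol.

From 113 reactions of this class 123 pairs were formed and counted: 0.3 kcal/mol is the median size of a difference's change, 0.3 kcal/mol that of a reaction energy's shift; in eight pairs out of ten the change is 0.7 kcal/mol or less; 88 pairs can be ranked in the gas phase, and in the conductor-like model of acetonitrile the ranking is unchanged in 78, reversed in none and lost, as too close, in 10; this pair was itself counted for the class.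

On a further pair from this class, take the difference as it stands in the gas phase and use that value in the conductor-like model of acetonitrile: eight pairs out of ten stay within 0.7 kcal/mol; the ranking is kept in 78 of 88 ranked pairs; for a single reaction energy the median shift, 0.3 kcal/mol, is not above the 0.3 kcal/mol by which a difference changes; what is measured is the change of medium, not the error of the continuum model.

This pair: a change of 0.3 kcal/mol in the difference, within the 0.7 kcal/mol that covers eight pairs in ten; the 4-chlorophenyl member stays the lower member, in the gas phase and in the conductor-like model of acetonitrile.

How often such an estimate holds was counted on some computed cases of the class; for further cases it may hold less often.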